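Bonds to make and break in `CCC[C:6](=[C:4]=[O:10])[C:1](C)=[O:8].[CH:7]#[CH:9]>>CCC[c:6]1[c:4](=[O:10])[cH:9][cH:7][o:8][c:1]1C`: O8-C7 and C4-C9 form, and none breaks. The step drawn here, read from left to right, is a [4+2] cycloaddition of an alpha-oxoketene with an alkyne to a 4H-pyran-4-one. Note to self, start with the alpha-oxoketene: C4 has double bonds to O10 and to C6, and carries nothing else. C6 bears a propyl chain, has no hydrogen, and is also joined to the acetyl carbon C1, which holds a methyl group and the carbonyl oxygen O8. The alkyne is the bare two-carbon one: C7 and C9 share a triple bond, each bears one hydrogen, and the two are alike as drawn. Keep the labels straight: O8 pairs with C7 and C4 pairs with C9. That closes a six-membered ring containing one oxygen, O8, which ends up bonded to C1 and C7. On the ketene side, C1-C6 rises to a double bond, while O8-C1 drops to a single bond and C6-C4 drops to a single bond. On the alkyne side, C7-C9 is drawn as a double bond in the product. O10 stands outside the new ring, on C4. The structures are the gas-phase ones throughout, and a solvent model is laid on them in single-point calculations; the level is B3LYP-D3(BJ)/def2-SVP throughout, and the kind of energy is electronic; every barrier is taken from the separated molecules. For this step a barrier of 18.2 kcal/mol in the gas phase stands beside one of 20.9 kcal/mol in a conductor-like polarizable continuum model of acetonitrile: the change of medium shifts the barrier by +2.7 kcal/mol. In the class as counted, 277 steps, the shifts centre on a median of +2.6 kcal/mol, with eight of ten inside +1.4 kcal/mol to +3.3 kcal/mol; this step, itself counted, lies within that span. Turning to a further step of this class, add 2.6 kcal/mol to the value in the gas phase, and the result estimates that step's barrier in the conductor-like model of acetonitrile; the margin on that is 1.2 kcal/mol (so far does the span reach from its median); that margin is on the change of medium alone. With this step's own numbers the rule reads 18.2 kcal/mol plus 2.6 kcal/mol, or 20.8 kcal/mol; the calculation in the conductor-like model of acetonitrile gives 20.9 kcal/mol, so that 0.1 kcal/mol lies between the two, inside the margin; the barrier in the gas phase, left as it is, lies 2.7 kcal/mol from the value computed in the conductor-like model of acetonitrile.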